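`N#Cc1cccc([C:5]#[N+:1][O-:3])c1.C1[CH:2]=[CH:4]1`

Start with what sits at the reacting atoms. C5 is the carbon of a nitrile oxide, and the one group on it is a benzene ring. C5 is triple-bonded to N1, which carries the formal plus charge, and N1 is bonded to O3, which carries the formal minus charge. The benzene ring has a cyano group as well, meta to the ring carbon that holds C5. That whole molecule is `N#Cc1cccc(C#[N+][O-])c1`.

Its partner is cyclopropene, `[CH:4]1=[CH:2]C1`, a three-membered ring. C2 and C4 are joined by the double bond. Each of them carries one hydrogen, and both are tied to the same methylene carbon. As drawn, the two ends of this double bond carry the same groups.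

The whole change, with the labels on it, is `N#Cc1cccc([C:5]#[N+:1][O-:3])c1.C1[CH:2]=[CH:4]1>>N#Cc1cccc([C:5]2=[N:1][O:3][C@H:4]3C[C@@H:2]23)c1`. Two bonds form in the same step: C5-C2 and O3-C4. In that step C5-N1 drops to a double bond and C2-C4 drops to a single bond. Every atom of both molecules ends up in the product.

That product is `N#Cc1cccc([C:5]2=[N:1][O:3][C@H:4]3C[C@@H:2]23)c1`. C5, N1, O3, C4 and C2 now make up a five-membered ring, with a carbon-nitrogen double bond between C5 and N1. This ring shares C2 and C4 with the three-membered ring, and the methylene carbon stays joined to both of them. C2 and C4 each keep their hydrogen, and the product is drawn with both as defined stereocentres. The benzene ring stays on C5, and its cyano group stays unchanged, still meta to the ring carbon that holds C5.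

This reaction's class has a card, which rests on 54 reactions of our own computing; each is, as drawn, a 1,3-dipolar cycloaddition of a nitrile oxide to an alkene, and has a path that joins its two ends; all of them pair a nitrile oxide with a cyclopropene. The level is ωB97M-V/def2-TZVP//B3LYP-D3(BJ)/def2-SVP in the gas phase, the energies are electronic, and a barrier counts from the separated molecules. On the card the middle eight tenths of the barriers run from 8.6 kcal/mol to 12.7 kcal/mol, around a median of 9.7 kcal/mol. With each member left out in turn, the median of the others misses its barrier by 1.4 kcal/mol on the mean and comes within two kcal/mol for 70% of them. The card's estimate for this reaction, made without it, comes to 9.7 kcal/mol. Its calculated barrier is 9.1 kcal/mol. Among the card's barriers this one lies inside the span that holds eight of ten. At 0.6 kcal/mol too high, the estimate's miss is smaller than the card's mean error of 1.4 kcal/mol. At the saddle point, for C5-C2 the card's middle eight tenths run from 2.26 Å to 2.31 Å, the card's estimate is 2.28 Å, the calculated length 2.28 Å; for O3-C4 the card's middle eight tenths run from 2.35 Å to 2.52 Å, the card's estimate is 2.43 Å, the calculated length 2.43 Å. By how far its bonds have changed, this is an early transition state.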